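In `O=[C:6]1[CH2:5][C:8](F)(F)[CH2:4]1>>O=[C:6]=[CH2:5].F[C:8](F)=[CH2:4]`, the bonds C5-C8 and C4-C6 have to break. No bond forms between atoms that were apart. The drawn ring holds four carbons: the carbonyl carbon C6, the methylene carbons C5 and C4, and C8, which bears both fluorines. Cutting across this ring leaves C6 paired with C5 and C8 paired with C4. C5-C6 rises to a double bond, and C8-C4 rises to a double bond. One fragment keeps the oxygen, the other keeps both fluorines. As drawn, from left to right, this step is a [2+2] cycloreversion of a cyclobutanone to a ketene and an alkene.

The saddle point of this step and the minima on both sides were optimised at B3LYP-D3(BJ)/def2-SVP, in the gas phase. Every other level named here is a single point on those same structures. Three questions stand open. How high is the saddle point above the cyclobutanone? How far does that height differ from one level to the next, with the structures held fixed? And what separates the two ends of the step on the same levels?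

For the energies that now enter, unless the sentence names something else, read every energy as electronic energy at B3LYP-D3(BJ)/def2-SVP in the gas phase and every barrier as measured from the reactant at its lowest located minimum. The climb from the cyclobutanone to the saddle point comes out as a 54.7 kcal/mol barrier above the reactant at its lowest located minimum, in electronic energy at B3LYP-D3(BJ)/def2-SVP in the gas phase. Taking the same saddle point and the same minima to another level, the calculation arrives at a 55.1 kcal/mol barrier above the reactant at its lowest located minimum, in electronic energy at B3LYP/6-31G(d)//B3LYP-D3(BJ)/def2-SVP in the gas phase. A further single point on those structures yields a 59.7 kcal/mol barrier above the reactant at its lowest located minimum, in electronic energy at PBE0-D3(BJ)/def2-SVP//B3LYP-D3(BJ)/def2-SVP in the gas phase. The remaining single point returns a 63.4 kcal/mol barrier above the reactant at its lowest located minimum, in electronic energy at ωB97X-D/def2-SVP//B3LYP-D3(BJ)/def2-SVP in the gas phase.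

Now the other end of the step, where the ring has gone and `C=C=O` and `C=C(F)F` stand apart. Here the computed value is a 29.8 kcal/mol reaction energy between the separate, relaxed molecules of the two sides, in electronic energy at B3LYP-D3(BJ)/def2-SVP in the gas phase. The first single point yields a 28.0 kcal/mol reaction energy between the separate, relaxed molecules of the two sides, in electronic energy at B3LYP/6-31G(d)//B3LYP-D3(BJ)/def2-SVP in the gas phase. The second comes to a 37.6 kcal/mol reaction energy between the separate, relaxed molecules of the two sides, in electronic energy at PBE0-D3(BJ)/def2-SVP//B3LYP-D3(BJ)/def2-SVP in the gas phase. The third returns a 35.5 kcal/mol reaction energy between the separate, relaxed molecules of the two sides, in electronic energy at ωB97X-D/def2-SVP//B3LYP-D3(BJ)/def2-SVP in the gas phase.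

Back at the saddle point, each barrier can now be set against the level on which the structures were optimised, in the same order as before. Going from B3LYP-D3(BJ)/def2-SVP to B3LYP/6-31G(d)//B3LYP-D3(BJ)/def2-SVP, in electronic energy in the gas phase, moves the barrier, counted from the reactant at its lowest located minimum, by 0.4 kcal/mol: the two values count as about the same. Next, going from B3LYP-D3(BJ)/def2-SVP to PBE0-D3(BJ)/def2-SVP//B3LYP-D3(BJ)/def2-SVP, in electronic energy in the gas phase, raises the barrier, counted from the reactant at its lowest located minimum, by 5.0 kcal/mol. Finally, going from B3LYP-D3(BJ)/def2-SVP to ωB97X-D/def2-SVP//B3LYP-D3(BJ)/def2-SVP, in electronic energy in the gas phase, raises the barrier, counted from the reactant at its lowest located minimum, by 8.7 kcal/mol.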